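Notes to self on what "the barrier" means for this oxygen transfer. Start with the drawn structures. The alkene is `CO/[CH:4]=[CH:5]/C`: C4 carries a methoxy group, C5 carries a methyl group. The peracid is `FC(F)(F)[C:9](=[O:2])[O:1][OH:7]`: a trifluoromethyl group sits on the carbonyl carbon C9, and O7 is the terminal oxygen, bonded to O1 and H7. On the product side stand `CO[C@@H:4]1[O:7][C@H:5]1C` and `[O:1]=[C:9]([OH:2])C(F)(F)F`. C5-O7 forms and C4-O7 forms, which closes the three-membered ring. O7-O1 breaks, O7-H7 breaks, and H7-O2 forms, so the hydrogen ends up on the former carbonyl oxygen.

What would one say without a computer? The forecaster reasoned that the methoxy group should make the double bond a stronger nucleophile than in a plain alkyl alkene, and that the methyl group should help along the same line. It reasoned that the trifluoromethyl group should make O7 a better electrophile and should steady the leaving acid. With both partners helped, the barrier was expected to lie under that of a simple alkene with an unsubstituted peracid. For the reaction energy, the forecaster argued that a weak peroxide bond would be traded for two strong carbon-oxygen bonds at the price of one pi bond and a small ring. The forecaster thought that the alkene's lost conjugation would take a bit off the energy released.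

Convention for everything below: the level is ωB97M-V/def2-TZVP//B3LYP-D3(BJ)/def2-SVP in the gas phase and the energies are given in electronic energy, unless something else is named; a barrier is counted from the separated molecules. For the saddle point the calculation finds a barrier in electronic energy above the separated molecules at ωB97M-V/def2-TZVP//B3LYP-D3(BJ)/def2-SVP in the gas phase that comes to 12.2 kcal/mol. The blind forecast of 12.0 kcal/mol for the barrier in electronic energy above the separated molecules at ωB97M-V/def2-TZVP//B3LYP-D3(BJ)/def2-SVP in the gas phase came out 0.2 kcal/mol too low, which counts as a hit. Across the whole step comes a reaction energy of -56.5 kcal/mol in electronic energy between the separate, relaxed molecules of the two sides at ωB97M-V/def2-TZVP//B3LYP-D3(BJ)/def2-SVP in the gas phase. On that quantity, the blind forecast of -55.0 kcal/mol for the reaction energy in electronic energy between the separate, relaxed molecules of the two sides at ωB97M-V/def2-TZVP//B3LYP-D3(BJ)/def2-SVP in the gas phase came out 1.5 kcal/mol too high, which counts as a hit.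

Now the starting point of the count. The two partners form a complex on the way in, and from there the same saddle point has a barrier in electronic energy above the complex of the two partners at ωB97M-V/def2-TZVP//B3LYP-D3(BJ)/def2-SVP in the gas phase that comes to 18.1 kcal/mol. At the geometry's own level, counted from the complex of the two partners the barrier in electronic energy at B3LYP-D3(BJ)/def2-SVP in the gas phase is 8.4 kcal/mol higher than counted from the separated molecules. One caution: in a basis of this size each partner borrows the other's basis functions once the two are close, which lowers the complex and the transition state by a few kcal/mol against the separated molecules (basis-set superposition).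

Next the level of theory, with nothing re-optimised: on the geometries optimised at B3LYP-D3(BJ)/def2-SVP, the saddle point's and those of the minima on both sides, the barrier in electronic energy above the separated molecules in the gas phase comes to 1.2 kcal/mol at B3LYP-D3(BJ)/def2-SVP, 13.0 kcal/mol at M06-2X/6-31G(d), 8.4 kcal/mol at ωB97X-D/6-311+G(d,p), 11.9 kcal/mol at ωB97X-D/def2-TZVP and 12.2 kcal/mol at ωB97M-V/def2-TZVP. Written as shifts, going from B3LYP-D3(BJ)/def2-SVP to M06-2X/6-31G(d)//B3LYP-D3(BJ)/def2-SVP, in electronic energy in the gas phase, raises the barrier, counted from the separated molecules, by 11.8 kcal/mol. Likewise, going from B3LYP-D3(BJ)/def2-SVP to ωB97X-D/6-311+G(d,p)//B3LYP-D3(BJ)/def2-SVP, in electronic energy in the gas phase, raises the barrier, counted from the separated molecules, by 7.2 kcal/mol, and going from B3LYP-D3(BJ)/def2-SVP to ωB97X-D/def2-TZVP//B3LYP-D3(BJ)/def2-SVP, in electronic energy in the gas phase, raises the barrier, counted from the separated molecules, by 10.8 kcal/mol.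

The medium closes these notes. For the polar solvent, going from the gas phase to the SMD (solvation model based on density) continuum model of acetonitrile at B3LYP-D3(BJ)/def2-SVP, in electronic energy, lowers the barrier, counted from the separated molecules, by 1.7 kcal/mol. For the nonpolar one, going from the gas phase to the SMD (solvation model based on density) continuum model of toluene at B3LYP-D3(BJ)/def2-SVP, in electronic energy, moves the barrier, counted from the separated molecules, by 0.8 kcal/mol, which counts as about the same.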